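`CC/[CH:3]=[N+:5](/C)[O-:1].c1coc([C:7]#[CH:6])n1>>CC[C@H:3]1[N:5](C)[O:1][C:7](c2ncco2)=[CH:6]1`

`CC/[CH:3]=[N+:5](/C)[O-:1].COC(=O)C[C:7]#[CH:6]>>CC[C@@H:3]1[N:5](C)[O:1][C:7](CC(=O)OC)=[CH:6]1`

The two reactions drawn here belong to one class: read from left to right, each is a 1,3-dipolar cycloaddition of a nitrone to an alkyne.

The single change between the two structures is the group on C7. The oxazol-2-yl member carries an oxazole ring, joined to C7 through the ring carbon that lies between the ring oxygen and the ring nitrogen. The (methoxycarbonyl)methyl member carries a methylene group on C7, and this methylene bears a methyl ester. The nitrone is the same molecule in both members: C3 carries an ethyl group and a hydrogen and is double-bonded to N5, N5 carries a methyl group and the formal positive charge, and O1, bonded to N5, carries the formal negative charge. Each alkyne is terminal, with a hydrogen on C6 and a triple bond between C6 and C7. In both members two bonds form, C3-C6 and O1-C7, and no bond breaks as drawn. C3-N5 drops to a single bond. C6-C7 drops to a double bond. The varied group stands directly on C7, one of the two alkyne atoms that receive a new bond. Each product is a neutral ring of five atoms, in the order O1, N5, C3, C6, C7, with the varied group beside the ring oxygen.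

For either member a barrier is the height above the separated molecules; the geometries come from B3LYP-D3(BJ)/def2-SVP for both levels; the kind of energy and the medium stay the same throughout: electronic energy, in the gas phase; gaps of 1.0 kcal/mol or less are left uncalled.

At B3LYP/def2-SVP the barrier is 13.7 kcal/mol for the oxazol-2-yl member and 13.1 kcal/mol for the (methoxycarbonyl)methyl member; the gap, 0.6 kcal/mol, is too close to call.

The barriers at B3LYP-D3(BJ)/def2-SVP are 7.0 kcal/mol for the oxazol-2-yl member and 5.1 kcal/mol for the (methoxycarbonyl)methyl member: the (methoxycarbonyl)methyl member has the lower barrier, by 1.9 kcal/mol.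

The barriers move by -6.7 kcal/mol for the oxazol-2-yl member and by -8.0 kcal/mol for the (methoxycarbonyl)methyl member between B3LYP/def2-SVP and B3LYP-D3(BJ)/def2-SVP; the gap, the (methoxycarbonyl)methyl member's barrier less the oxazol-2-yl member's, goes from -0.6 kcal/mol to -1.9 kcal/mol: a move of 1.3 kcal/mol.

Across 438 counted pairs of 420 reactions in this class, the sizes of the moves have these medians: 7.5 kcal/mol for a barrier, 0.6 kcal/mol for a gap; for eight of ten gaps the move is 1.2 kcal/mol or less; of the 279 pairs whose gap is called at B3LYP/def2-SVP, the order at B3LYP-D3(BJ)/def2-SVP is the same in 239, the reverse in 2 and too close to call in 38; this pair is one of those counted.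

Should a further pair of this class come up, the estimate of the gap at B3LYP-D3(BJ)/def2-SVP is the gap at B3LYP/def2-SVP, to within 1.2 kcal/mol in eight cases of ten; a single barrier is another matter: its median move, 7.5 kcal/mol, is at least twice the gap's, 0.6 kcal/mol; these numbers are on the change of level alone, not on how true either level is.

The gap of this pair moves by 1.3 kcal/mol, which lies beyond the 1.2 kcal/mol that covers eight cases of ten; too close to call at B3LYP/def2-SVP, the pair's order is called at B3LYP-D3(BJ)/def2-SVP: the (methoxycarbonyl)methyl member has the lower barrier.

How often such an estimate holds was counted on some computed cases of the class; for further cases it may hold less often.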